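As a synthetic chemist I start with what the forecaster had on its desk: the two drawn structures, the bonds that change, the level and the medium. It had no number from the calculation: no energy, no distance, no bond order.

The step as drawn is `CCC[C@@:8]1([C:2](C)=O)[CH:6]=[CH:3][CH:5]=[CH:4]1>>CCC[C:8]1=[CH:4][CH:5]=[CH:3][C@H:6]1[C:2](C)=O`.

As drawn, from left to right, this step is a [1,5]-sigmatropic shift of an acyl group around a cyclopentadiene ring.

Take the left side first. The ring holds five carbons: C8, C6, C3, C5 and C4. C8 is the saturated ring carbon, and it carries two groups, a propyl chain and an acetyl group joined through its carbonyl carbon C2. The ring has two double bonds, C6-C3 and C5-C4, and C6 and C4 are the two ring neighbours of C8. On the right side the acetyl group stands on C6, now the one saturated ring carbon, which keeps its hydrogen, and the propyl chain stays on C8. The bond C2-C8 breaks and the bond C2-C6 forms. Around the ring the double bonds move along: C8-C4 rises to a double bond, C3-C5 rises to a double bond, C6-C3 drops to a single bond and C5-C4 drops to a single bond.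

The forecaster pictured C2 bridging C6 and C8 at the transition state. It expected both of these partial bonds to be long. The forecaster reasoned that the migrating group would lean toward C8, the more substituted carbon, and that the bond to C6 would be the longer of the two. The forecaster reasoned that reactant and product were nearly mirror situations, and that the transition state would lie near the middle of the path. The forecaster argued that the carbonyl carbon would accept electron density from the diene while the bond to C8 broke. That active part of the carbonyl group should bring the barrier below that of a plain alkyl group, and from this reasoning the forecaster guessed a figure for it.

Now the calculation, starting with the bond that has to go. The optimised reactant has C2-C8 at 1.57 Å at the reactant end of the path. The saddle point on this path carries a single imaginary frequency of 500i cm-1. At that point the structure has C2-C8 at 1.92 Å at the transition state. The forecast of 2.10 Å for C2-C8 came out 0.18 Å too long.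

Now the new bond on the other side of the acetyl group. The far end of the path shows C2-C6 at 1.54 Å at the product end of the path. The saddle point itself holds C2-C6 at 1.92 Å at the transition state. The forecast of 2.17 Å for C2-C6 came out 0.25 Å too long. Set side by side, C2-C6 at the transition state, 1.92 Å, and C2-C8, 1.92 Å, are about the same. For the motion across the saddle point, of the stretching of the two forming and breaking bonds in the imaginary mode, C2-C6 makes up 54%; of the stretching of the two forming and breaking bonds in the imaginary mode, C2-C8 makes up 46%.

Next come the bond orders. Here by bond order is meant the Wiberg bond order in the IAO basis, by charge the IAO charge, at B3LYP-D3(BJ)/def2-SVP. The two bonds to C2 show a bond order of 0.42 for C2-C6 at the transition state and a bond order of 0.42 for C2-C8. On the ring, the two bonds that end up double show a bond order of 1.31 for C8-C4 and a bond order of 1.42 for C3-C5. The two that end up single show a bond order of 1.35 for C6-C3 and a bond order of 1.44 for C5-C4.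

How far along the path does that put the saddle point? C2-C6 has covered 43% of the way to its product bond order, and C2-C8 has covered 54% of the way to its product bond order. The two forming and breaking bonds have made 49% of their change in bond order on average. The blind forecast that the transition state would be central holds: the transition state is central.

That leaves the energy. Throughout, unless something else is named, an energy here is an electronic energy at PBE0-D3(BJ)/def2-SVP on geometries from B3LYP-D3(BJ)/def2-SVP in the gas phase, and a barrier is counted from the minimum at the reactant end of the path. For the overall step the calculation has a reaction energy of -4.8 kcal/mol in electronic energy between the minima at the two ends of the path at PBE0-D3(BJ)/def2-SVP//B3LYP-D3(BJ)/def2-SVP in the gas phase. For the climb itself, with the saddle point and the minima on both sides kept as optimised at B3LYP-D3(BJ)/def2-SVP, the barrier in electronic energy above the minimum at the reactant end of the path in the gas phase comes to 17.6 kcal/mol at B3LYP-D3(BJ)/def2-SVP, 17.9 kcal/mol at M06-2X/def2-TZVP, 19.5 kcal/mol at ωB97X-D/def2-SVP, 19.2 kcal/mol at ωB97X-D/def2-TZVP and 16.1 kcal/mol at PBE0-D3(BJ)/def2-SVP. The blind forecast of 22.0 kcal/mol for the barrier in electronic energy above the minimum at the reactant end of the path at PBE0-D3(BJ)/def2-SVP//B3LYP-D3(BJ)/def2-SVP in the gas phase came out 5.9 kcal/mol too high.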